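Student: If a paper quotes one barrier for this ring closure, how far does that number move when the level of theory changes?

Tutor: Let us start with the two molecules as drawn, `C[C:5](O)=[O:3]` and `C/[CH:8]=[CH:9]/N`. In the acid, C5 carries a methyl group and a hydroxyl group and is double-bonded to O3. In the other partner, C8 carries a methyl group and a hydrogen, C9 carries an amino group and a hydrogen, and the two carbons share a double bond. The product is `C[C@:5]1(O)[O:3][C@@H:9](N)[C@@H:8]1C`, a four-membered ring of one oxygen and three carbons. To get there, C5-C8 forms and O3-C9 forms. In the drawn product C9-C8 drops to a single bond, and C5-O3 drops to a single bond as well. The methyl and hydroxyl groups stay on C5, the amino group stays on C9, the methyl group stays on C8. At the saddle point the four reacting atoms, C5, O3, C9 and C8, form a ring of four atoms.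

Now to your question, which needs a convention for the energies. Here it is: unless something else is named, an energy here is an electronic energy at B3LYP-D3(BJ)/def2-SVP in the gas phase, and a barrier is counted from the separated molecules. The saddle point and the minima on both sides were optimised at B3LYP-D3(BJ)/def2-SVP, and every other level is a single point on those structures.

How high is the climb at the level of the geometries? The calculation gives a barrier of 39.6 kcal/mol in electronic energy above the separated molecules at B3LYP-D3(BJ)/def2-SVP in the gas phase.

What remains when the dispersion term is taken away from that level? The calculation then gives a barrier of 46.1 kcal/mol in electronic energy above the separated molecules at B3LYP/def2-SVP//B3LYP-D3(BJ)/def2-SVP in the gas phase. On the term itself, at B3LYP-D3(BJ)/def2-SVP, in electronic energy, the D3(BJ) dispersion term lowers the barrier, counted from the separated molecules, by 6.5 kcal/mol.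

What do the two levels with the other basis set give? For one of them the calculation gives a barrier of 40.9 kcal/mol in electronic energy above the separated molecules at M06-2X/def2-TZVP//B3LYP-D3(BJ)/def2-SVP in the gas phase. As a shift, set against B3LYP-D3(BJ)/def2-SVP, M06-2X/def2-TZVP//B3LYP-D3(BJ)/def2-SVP raises the barrier, counted from the separated molecules, by 1.3 kcal/mol, both in electronic energy in the gas phase.

For the remaining one the calculation gives a barrier of 39.5 kcal/mol in electronic energy above the separated molecules at ωB97M-V/def2-TZVP//B3LYP-D3(BJ)/def2-SVP in the gas phase. As a shift, set against B3LYP-D3(BJ)/def2-SVP, ωB97M-V/def2-TZVP//B3LYP-D3(BJ)/def2-SVP moves the barrier, counted from the separated molecules, by 0.1 kcal/mol, which counts as about the same, both in electronic energy in the gas phase.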